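Read from its structures, the step `CN(C)C(=O)[CH:8]=[N+:7]=[N-:6].CC(=O)[C:9]#[CH:4]>>CC(=O)[C:9]1=[CH:4][N:6]=[N:7][C@@H:8]1C(=O)N(C)C` has a dimethylamide group on C8, the carbon end of the diazo unit, and an acetyl group on C9, one carbon of the triple bond. The step drawn here, read from left to right, is a 1,3-dipolar cycloaddition of a diazo compound to an alkyne. The diazo compound `CN(C)C(=O)[CH:8]=[N+:7]=[N-:6]` carries its reacting atoms in the chain C8, N7, N6, drawn with a formal positive charge on N7 and a formal negative charge on N6. In the alkyne `[CH:4]#[C:9]C(C)=O`, C4 is the terminal carbon and bears a hydrogen. On the product side stands one molecule, `CC(=O)[C:9]1=[CH:4][N:6]=[N:7][C@@H:8]1C(=O)N(C)C`. Two bonds are new there. C8-C9 forms between the carbon of the diazo unit and the acetyl-bearing alkyne carbon, and N6-C4 forms between the terminal nitrogen and the terminal alkyne carbon. The product contains a five-membered ring of C8, N7, N6, C4 and C9. C8-N7 drops to a single bond. C9-C4, triple on the reactant side, is a double bond on the product side. Neither formal charge appears in the product as drawn. The acetyl group and the dimethylamide group stand on neighbouring ring atoms, C9 and C8. C8 is a stereocentre in the product, drawn with one configuration.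

The geometries, the harmonic frequencies and the energies all come from one level, B3LYP-D3(BJ)/def2-SVP in the gas phase; a reaction energy here is the product side's energy less the reactant side's, taken between the separate, relaxed molecules of the two sides; the class is one in which two molecules become one. The correction of this step is +4.8 kcal/mol: its reaction energy is -53.3 kcal/mol in electronic energy and -48.5 kcal/mol with zero-point energy. Zero-point energy is what vibrations hold even at absolute zero; two molecules end as one, so free motion has turned into further vibrations, and the product side holds more zero-point energy. Over all 22,029 computed steps in which two molecules become one, whatever their class, none larger than 28 non-hydrogen atoms, the corrections have their median at +4.5 kcal/mol; +3.4 kcal/mol to +5.6 kcal/mol holds four in five; without a class to go by, the estimate is the electronic reaction energy plus 4.5 kcal/mol, give or take 1.1 kcal/mol. That margin comes from the classes counted, most of them cycloadditions, and holds less often outside them. Counting this class alone, 479 steps give a median correction of +4.5 kcal/mol, four in five between +3.7 kcal/mol and +5.4 kcal/mol; this step's own correction lies inside that range. The reaction energy with zero-point energy of a further step of this class is estimated by its electronic reaction energy plus 4.5 kcal/mol, the margin being 0.9 kcal/mol, that range's farthest reach from its median; what the margin covers is the correction's spread, not the error of a reaction energy. The coarser rule, worked on this step, gives -48.8 kcal/mol where the calculation has -48.5 kcal/mol: 0.3 kcal/mol apart, inside the coarser rule's margin of 1.1 kcal/mol. Worked with the class's median, -53.3 kcal/mol plus 4.5 kcal/mol comes to -48.8 kcal/mol, 0.3 kcal/mol from the computed -48.5 kcal/mol, inside the class's margin of 0.9 kcal/mol; of the two rules neither lands nearer.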